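`O=[C:8]1C2(O)C[O:2][CH:7](C2)[CH2:1]1`

Four atoms make up the ring in which everything in this rearrangement takes place: the ether oxygen O2, the carbon C7 that carries it, the neighbouring methylene carbon C1, and the ketone carbon C8. In the reactant `O=[C:8]1C2(O)C[O:2][CH:7](C2)[CH2:1]1` three sides of that ring are already bonds, namely C7-O2, C7-C1 and C1-C8, and the fourth side, between O2 and C8, is open. In the product `O=[C:8]1C(O)(C[CH:7]=[CH2:1])C[O:2]1` the pattern is turned round. C8-O2 forms, and C8 thereby becomes the carbonyl carbon of a four-membered lactone. C1-C8 breaks and C7-O2 breaks, which opens the bicyclic skeleton. C7-C1 rises to a double bond, the terminal alkene of an allyl chain on the carbinol carbon.

The drawn structures fix what changes and leave the course of the change open. In what sequence do the two breaking bonds go? Where on the path does the saddle point lie? How high is it? Each of these is a matter for the computed path, followed here from the reactant end to the product end.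

Two conventions are needed for that. On the descriptors, the charges are IAO charges and the bond orders are of Wiberg's kind, in the IAO basis. On the energies, energies are given in electronic energy at B3LYP-D3(BJ)/def2-SVP in the gas phase, unless something else is named, and a barrier is counted from the minimum at the reactant end of the path.

The place to look at in the middle of the path is O2, which stands between the carbon it is leaving and the carbon it is to join, while C1 is still attached to C8. In the calculation, at 50% of the stretch of the path in which the bonds change the electronic energy at B3LYP-D3(BJ)/def2-SVP in the gas phase is 71.8 kcal/mol above the minimum at the reactant end of the path, with C8-O2 at 1.77 Å (bond order 0.46), C1-C8 at 1.66 Å (0.75), C7-O2 at 2.22 Å (0.37).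

The location of the saddle point can be taken up next. According to the computed path, the transition state lies at 58% of the stretch of the path in which the bonds change. In terms of bond progress, judged by how far the bond changes have come, the transition state is central.

Beyond the saddle point the interest passes to C1-C8, the carbon-carbon link whose loss releases the alkene, and to the lactone linkage at C8. There, at 77% of the stretch of the path in which the bonds change the electronic energy at B3LYP-D3(BJ)/def2-SVP in the gas phase is 62.7 kcal/mol above the minimum at the reactant end of the path, with C8-O2 at 1.52 Å (bond order 0.78), C1-C8 at 2.02 Å (0.24), C7-O2 at 2.40 Å (0.03).

The sequence of the two breaking bonds is the one question of order that the calculation settles. Along the path C7-O2 changes before C1-C8. On the form of the path as a whole, along the path the bonds change in one stage.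

What remains is the height of the saddle point. The path itself shows a barrier in electronic energy above the minimum at the reactant end of the path at B3LYP-D3(BJ)/def2-SVP in the gas phase that comes to 73.9 kcal/mol. A single-point treatment on the same geometries yields a barrier in electronic energy above the minimum at the reactant end of the path at ωB97M-V/def2-TZVP//B3LYP-D3(BJ)/def2-SVP in the gas phase that comes to 77.6 kcal/mol.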